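Start with what hangs on the atoms that react. In bromoketene, `BrC=[C:2]=[O:1]`, the carbon C2 stands between the oxygen O1 and a carbon that carries one bromine and one hydrogen; the bromine therefore sits on the carbon next to C2 and has no bond to C2 itself. In trifluoromethylketene, `O=[C:6]=[CH:7]C(F)(F)F`, the carbon C6 stands between an oxygen and the carbon C7, and C7 carries one hydrogen and the trifluoromethyl group. That group sits directly on a reacting atom. Each molecule is a chain of carbon, carbon and oxygen joined by two double bonds, and C2 and C6 are the middle atoms of these chains.

With labels on the reacting atoms, the whole step reads `BrC=[C:2]=[O:1].O=[C:6]=[CH:7]C(F)(F)F>>O=[C:6]1[O:1]/[C:2](=C\Br)[C@@H:7]1C(F)(F)F`. C7-C2 forms, joining the substituted end carbon of trifluoromethylketene to the middle carbon of bromoketene. C6-O1 forms, joining the middle carbon of trifluoromethylketene to the oxygen of bromoketene. In the same step, C7-C6 drops to a single bond and C2-O1 drops to a single bond.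

The product is `O=[C:6]1[O:1]/[C:2](=C\Br)[C@@H:7]1C(F)(F)F`. It contains a four-membered ring of three carbons and one oxygen. Going round that ring, one meets C6, O1, C2 and C7, and then C6 again. C6 is now a carbonyl carbon, with its original oxygen outside the ring as the carbonyl oxygen. O1, the oxygen of bromoketene, is the ring oxygen. C2 has a double bond leading out of the ring to the carbon that still carries the bromine and its hydrogen. C7 is a ring carbon and a stereocentre as drawn, and it still carries its hydrogen and the trifluoromethyl group.

For this reaction's class there is a card, counted over 35 reactions that we computed ourselves; as drawn, each is a [2+2] cycloaddition of two ketenes to a 4-alkylidene beta-lactone (the diketene type), and each has a path that joins its two ends; all of them pair two monosubstituted ketenes, have an acceptor group, an alkyl group or a group bound through O, N, S or Se as their varied group, and have 11 to 14 non-hydrogen atoms in all. A barrier counts from the separated molecules; all energies are electronic, at ωB97M-V/def2-TZVP//B3LYP-D3(BJ)/def2-SVP in the gas phase. On the card the middle eight tenths of the barriers run from 11.2 kcal/mol to 25.5 kcal/mol, around a median of 18.5 kcal/mol. How far such an estimate carries, the members show: left out in turn and given the median of the others, they are missed by 4.8 kcal/mol on the mean; for 26% of them the estimate lies within two kcal/mol. Made without this reaction, the estimate is 18.4 kcal/mol. The calculation gives a barrier of 22.1 kcal/mol. Against the card's middle eight tenths this barrier lies inside the span. The estimate is 3.7 kcal/mol too low; this miss is smaller than the card's mean error, 4.8 kcal/mol. At the saddle point, for C7-C2 eight of ten of the card's reactions have 1.63 Å to 1.89 Å, the card estimates 1.71 Å, and the calculation gives 1.72 Å; for C6-O1 eight of ten of the card's reactions have 2.35 Å to 2.48 Å, the card estimates 2.41 Å, and the calculation gives 2.40 Å. As judged by how far its bonds have changed, the saddle point is early.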